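Start with what the drawing can vouch for: `FC(F)(F)c1cccc(/[CH:6]=[CH:1]/[CH2:8][O:9][CH:5]=[CH2:4])c1>>FC(F)(F)c1cccc([C@@H:6]([CH2:4][CH:5]=[O:9])[CH:1]=[CH2:8])c1`. On the left, C6 carries the aryl ring, whose trifluoromethyl group stands meta to the chain. C1 is the alkene partner of C6 and is also bonded to C8, a methylene joined to O9. On the far side of O9 stands C5, and C4 is the bare methylene end of that vinyl group.

As drawn, from left to right, this step is a Claisen-type [3,3]-sigmatropic rearrangement of an allyl vinyl or allyl aryl ether, sulfide or amine.

Comparing the two sides shows what has to change. C4-C6 forms and O9-C8 breaks. C5-O9 rises to a double bond and C8-C1 rises to a double bond, while C4-C5 drops to a single bond and C1-C6 drops to a single bond. At the saddle point the reacting atoms form a ring of six atoms, a chair.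

What should the aryl ring on C6 do to the climb? The forecaster reasoned that its conjugation with C1-C6 would be lost in the product. It thought that this should make C6 a reluctant bond-forming end and raise the barrier somewhat. It expected the distant trifluoromethyl group to have only a minor effect. It also expected a clearly exothermic step, with the new carbonyl as the driving force and the lost conjugation as a partial offset.

Before any figure can be trusted, its terms have to be fixed. The setting, unless another is named: electronic energy, ωB97M-V/def2-TZVP//B3LYP-D3(BJ)/def2-SVP, the gas phase, with a barrier measured from the reactant at its lowest located minimum. On those terms the calculation arrives at a barrier that comes to 33.8 kcal/mol above the reactant at its lowest located minimum, in electronic energy at ωB97M-V/def2-TZVP//B3LYP-D3(BJ)/def2-SVP in the gas phase. The blind forecast of 29.0 kcal/mol for the barrier in electronic energy above the reactant at its lowest located minimum at ωB97M-V/def2-TZVP//B3LYP-D3(BJ)/def2-SVP in the gas phase turned out 4.8 kcal/mol too low.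

Does the starting point of the count matter? The minimum at the reactant end of the path is a starting point of its own, and from there the computed climb is a barrier that comes to 31.8 kcal/mol above the minimum at the reactant end of the path, in electronic energy at ωB97M-V/def2-TZVP//B3LYP-D3(BJ)/def2-SVP in the gas phase.

What happens when the functional and basis set are exchanged? One set of structures, the saddle point and the minima on both sides as optimised at B3LYP-D3(BJ)/def2-SVP, gives a barrier in electronic energy above the reactant at its lowest located minimum in the gas phase of 28.7 kcal/mol at B3LYP-D3(BJ)/def2-SVP, 26.3 kcal/mol at B3LYP-D3(BJ)/6-31G(d), 32.1 kcal/mol at PBE0-D3(BJ)/def2-SVP, 32.8 kcal/mol at ωB97X-D/6-311+G(d,p) and 33.8 kcal/mol at ωB97M-V/def2-TZVP. Three of those levels can be taken one at a time against the level of the geometry. Set against B3LYP-D3(BJ)/def2-SVP, B3LYP-D3(BJ)/6-31G(d)//B3LYP-D3(BJ)/def2-SVP lowers the barrier, counted from the reactant at its lowest located minimum, by 2.4 kcal/mol; both barriers are in electronic energy in the gas phase. Next, set against B3LYP-D3(BJ)/def2-SVP, PBE0-D3(BJ)/def2-SVP//B3LYP-D3(BJ)/def2-SVP raises the barrier, counted from the reactant at its lowest located minimum, by 3.4 kcal/mol; both barriers are in electronic energy in the gas phase. And set against B3LYP-D3(BJ)/def2-SVP, ωB97X-D/6-311+G(d,p)//B3LYP-D3(BJ)/def2-SVP raises the barrier, counted from the reactant at its lowest located minimum, by 4.1 kcal/mol; both barriers are in electronic energy in the gas phase.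

What does a surrounding continuum do? Acetonitrile comes first, under two models. At B3LYP-D3(BJ)/def2-SVP, in electronic energy, a conductor-like polarizable continuum model of acetonitrile in place of the gas phase lowers the barrier, counted from the reactant at its lowest located minimum, by 1.6 kcal/mol. At B3LYP-D3(BJ)/def2-SVP, in electronic energy, the SMD (solvation model based on density) continuum model of acetonitrile in place of the gas phase lowers the barrier, counted from the reactant at its lowest located minimum, by 1.1 kcal/mol. Toluene comes next, under the same two kinds of model. At B3LYP-D3(BJ)/def2-SVP, in electronic energy, a conductor-like polarizable continuum model of toluene in place of the gas phase moves the barrier, counted from the reactant at its lowest located minimum, by 0.9 kcal/mol: the two values count as about the same. At B3LYP-D3(BJ)/def2-SVP, in electronic energy, the SMD (solvation model based on density) continuum model of toluene in place of the gas phase moves the barrier, counted from the reactant at its lowest located minimum, by 0.5 kcal/mol: the two values count as about the same.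

Where, finally, does the step lead? The path closes with a reaction energy that comes to -14.4 kcal/mol between the minima at the two ends of the path, in electronic energy at ωB97M-V/def2-TZVP//B3LYP-D3(BJ)/def2-SVP in the gas phase. The same path has a reaction energy that comes to -11.8 kcal/mol between the minima at the two ends of the path, in electronic energy at B3LYP-D3(BJ)/def2-SVP in the gas phase. The step has a reaction energy that comes to -14.6 kcal/mol between the reactant and the product, each at its lowest located minimum, in electronic energy at ωB97M-V/def2-TZVP//B3LYP-D3(BJ)/def2-SVP in the gas phase. The blind forecast of -17.0 kcal/mol for the reaction energy in electronic energy between the reactant and the product, each at its lowest located minimum at ωB97M-V/def2-TZVP//B3LYP-D3(BJ)/def2-SVP in the gas phase turned out 2.4 kcal/mol too low.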